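Let us put the step on the board and read it slowly: `F[C:2]1=[CH:6]CCC[C@H:9]1[N:3]=[N+:4]=[N-:7]>>F[C:2]1=[CH:9]CCC[C@@H:6]1[N:7]=[N+:4]=[N-:3]`. N3-C9 has to break and N7-C6 has to form. In the same step C9-C2 rises to a double bond and C2-C6 drops to a single bond. The ring in both drawings has six members. The azide is bound through N3 on the left and through N7 on the right, with N4 between those two ends, and the fluorine stays on C2. The step drawn here, read from left to right, is a [3,3]-sigmatropic shift of an allylic azide (Winstein rearrangement). The two sides of this step are mirror images of one molecule, which a drawing without stereo marks does not show: the step is degenerate.

So we have one saddle point between the two ends, and several questions about it. How high is it? Does that height change when we pass from one kind of energy to the next? And from which point do we count?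

Before we write any energy, we fix the convention: unless something else is named, an energy here is an electronic energy at ωB97M-V/def2-TZVP on geometries from B3LYP-D3(BJ)/def2-SVP in the gas phase, and a barrier is counted from the reactant at its lowest located minimum. On that footing, the calculation places the saddle point at a 28.5 kcal/mol barrier in electronic energy above the reactant at its lowest located minimum at ωB97M-V/def2-TZVP//B3LYP-D3(BJ)/def2-SVP in the gas phase.

Now we walk along the kinds of energy, one at a time. Zero-point energy is the next term, and with it we have a 27.4 kcal/mol barrier in electronic energy with zero-point energy above the reactant at its lowest located minimum at ωB97M-V/def2-TZVP//B3LYP-D3(BJ)/def2-SVP in the gas phase. What does this term look like as a shift? Going from electronic energy to electronic energy with zero-point energy at B3LYP-D3(BJ)/def2-SVP in the gas phase lowers the barrier, counted from the reactant at its lowest located minimum, by 1.1 kcal/mol.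

Enthalpy is the next kind on our list, and it brings us to a 27.0 kcal/mol barrier in enthalpy above the reactant at its lowest located minimum at ωB97M-V/def2-TZVP//B3LYP-D3(BJ)/def2-SVP in the gas phase. Written as a shift, going from electronic energy to enthalpy at B3LYP-D3(BJ)/def2-SVP in the gas phase lowers the barrier, counted from the reactant at its lowest located minimum, by 1.5 kcal/mol.

Then comes free energy, where the computed saddle point stands at a 28.5 kcal/mol barrier in free energy (harmonic, 1 atm) above the reactant at its lowest located minimum at ωB97M-V/def2-TZVP//B3LYP-D3(BJ)/def2-SVP in the gas phase. Once again we write the shift beside it: going from electronic energy to free energy (harmonic, 1 atm) at B3LYP-D3(BJ)/def2-SVP in the gas phase moves the barrier, counted from the reactant at its lowest located minimum, by 0.0 kcal/mol, which counts as about the same.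

The soft vibrations are the next thing to look at. The treatment of low modes after Grimme gives each vibration an entropy between that of a harmonic oscillator and that of a free rotor, nearer the rotor the softer the vibration, and it keeps zero-point energy and enthalpy harmonic. With this treatment we write a 28.0 kcal/mol barrier in free energy (low modes after Grimme, 1 atm) above the reactant at its lowest located minimum at ωB97M-V/def2-TZVP//B3LYP-D3(BJ)/def2-SVP in the gas phase.

The standard state remains. Changing it gives a 28.5 kcal/mol barrier in free energy (harmonic, 1 M) above the reactant at its lowest located minimum at ωB97M-V/def2-TZVP//B3LYP-D3(BJ)/def2-SVP in the gas phase. With the soft vibrations treated as above, the entry becomes a 28.0 kcal/mol barrier in free energy (low modes after Grimme, 1 M) above the reactant at its lowest located minimum at ωB97M-V/def2-TZVP//B3LYP-D3(BJ)/def2-SVP in the gas phase.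

Where does the count begin? Every barrier so far starts from the reactant at its lowest located minimum. The minimum at the reactant end of the path is a starting point of its own, and the count from it comes to a 28.0 kcal/mol barrier in electronic energy above the minimum at the reactant end of the path at ωB97M-V/def2-TZVP//B3LYP-D3(BJ)/def2-SVP in the gas phase.

And where does the step lead? We note a reaction energy in electronic energy between the minima at the two ends of the path at B3LYP-D3(BJ)/def2-SVP in the gas phase that comes to 0.0 kcal/mol. We also note a reaction energy in electronic energy between the minima at the two ends of the path at ωB97M-V/def2-TZVP//B3LYP-D3(BJ)/def2-SVP in the gas phase that comes to 0.0 kcal/mol.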